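Notes on this one. The forecaster could see the structures, the two bonds that change and what was asked; it could see no computed number. The step as drawn: `Nc1c(Cl)cc(C(=O)NC[N:9]2Cc3c(cccc3)[C@H]2CC)c(OC)c1.[CH2:3](C(=O)NC)[Cl:4]>>CC[C@@H]1c2ccccc2C[N@@+:9]1(CNC(=O)c1cc(Cl)c(N)cc1OC)[CH2:3]C(=O)NC.[Cl-:4]`. The change drawn is a displacement of halide from an alkyl halide by a tertiary amine.

Reading the drawing: N9 is the ring nitrogen of the substrate. It is bonded to the ring carbon that bears the ethyl group, to a ring methylene and to a side-chain methylene, and that side-chain methylene carries an amide nitrogen. In the chloroacetamide, C3 is a methylene carbon between the carbonyl carbon and Cl4. N9-C3 forms and C3-Cl4 breaks. The product has a formal positive charge on N9, and chloride stands beside it as the anion.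

The forecaster reasoned that charge would separate in this step, and it expected that to cost energy. The forecaster argued that the neighbouring carbonyl would make C3 more electrophilic. It reasoned that amide hydrogens might also reach the departing chloride and lower the climb. Against this, N9 was thought to be a somewhat weaker nucleophile, with a cost from its substituents. The forecaster concluded that these effects would balance out at one guessed value for the barrier. The forecaster reasoned that separating charge should need C3-Cl4 stretched well beyond its normal length. It expected N9-C3 to be clearly longer than the final bond.

Now the calculation. The neural network potential OrbMol v2 gave the structures and energies. For these notes, the zero is the complex of both partners, with gas-phase electronic energy, if nothing else is said. How high is the step? The climb comes out as a 27.6 kcal/mol barrier. The blind guess of 23.0 kcal/mol for the barrier turned out 4.6 kcal/mol too low. The path was followed from a single initial conformer.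

On to the saddle point itself. Bond orders (Wiberg) and charges are those of GFN2-xTB. The partners come up front: the substrate has given up charge at the saddle point, and the chloroacetamide has taken up charge at the saddle point.

N9-C3 comes next. The saddle point shows N9-C3 with a bond order of 0.35 at the transition state. Set side by side, the computed distances are N9-C3 at 1.52 Å at the product end of the path and N9-C3 at 2.06 Å at the saddle. The forecast of 2.02 Å for N9-C3 ended up 0.04 Å too short.

On the other side of C3, the saddle point shows C3-Cl4 with a bond order of 0.50. This bond measures C3-Cl4 at 1.79 Å at the path's reactant end against C3-Cl4 at 2.30 Å at the saddle. The guess of 2.35 Å for C3-Cl4 turned out 0.05 Å too long. The potential was built to copy ωB97M-V with def2-TZVPD.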